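Notes to self, straight from the drawing, `c1ccc(/[CH:2]=[CH:6]/[CH2:3][N:4]=[N+:8]=[N-:5])nc1>>c1ccc([C@@H:2]([N:5]=[N+:8]=[N-:4])[CH:6]=[CH2:3])nc1`: C2 carries a pyridine ring, bonded through the ring carbon next to the ring nitrogen, and C3 carries the azide through N4. As drawn, from left to right, this step is a [3,3]-sigmatropic shift of an allylic azide (Winstein rearrangement). The reactant has a three-carbon chain: C2 and C6 share a double bond, drawn trans, with one hydrogen on each, and C3 is a methylene joined to C6. Its azide is N4, N8, N5 in that sequence, with N5 at the free end. The product is an isomer of the reactant. There C2 holds a hydrogen, the pyridine ring, the azide and a vinyl group. That makes four different groups on one carbon, and C2 is drawn with a single configuration. The product's azide is N5, N8, N4 in that sequence, with N4 at the free end. C3 is the methylene end of the vinyl group, and C6 is its inner carbon. On the product side N5-C2 is the new bond, and N4-C3 is gone. C3-C6 rises to a double bond. C6-C2 drops to a single bond. The geometries come from B3LYP-D3(BJ)/def2-SVP and stay the same at both levels; by reaction energy is meant the difference between the reactant and the product, each at its lowest located minimum; electronic energies in the gas phase are used throughout. From B3LYP-D3(BJ)/def2-SVP to ωB97M-V/def2-TZVP this step's reaction energy goes from 5.5 kcal/mol to 3.7 kcal/mol; that is a shift of -1.8 kcal/mol. Within the class, over 108 counted steps, shifts run from -2.5 kcal/mol to -0.5 kcal/mol in eight cases of ten, with a median of -1.6 kcal/mol; among those counted, this step lies inside that span. Given a further step of the class, the class's rule gives its reaction energy at ωB97M-V/def2-TZVP as the one at B3LYP-D3(BJ)/def2-SVP less 1.6 kcal/mol, allowing 1.1 kcal/mol (how far the span above reaches from its median); the margin is on the shift between the two levels alone, not on how accurate either level is. On this step: 5.5 kcal/mol less 1.6 kcal/mol gives 3.9 kcal/mol, against 3.7 kcal/mol at ωB97M-V/def2-TZVP, a gap of 0.2 kcal/mol, inside the margin.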